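`c1cc([C:3]([CH2:7][CH2:2][CH:8]=[CH2:5])=[CH2:1])ccn1`

Ring first: the six reacting atoms are C1, C3, C7, C2, C8 and C5, and at the saddle point they close into a six-membered ring with a chair shape. The starting molecule is `c1cc([C:3]([CH2:7][CH2:2][CH:8]=[CH2:5])=[CH2:1])ccn1`. Reading it off: C3 carries the pyridyl ring, a double bond to the methylene C1, and the chain C7, C2, C8, C5 that ends in a vinyl group. The two alkene ends, C1 and C5, are the atoms that have to meet.

Bond changes as drawn. C5-C1 forms. C2-C7 breaks. C8-C2 rises to a double bond and C7-C3 rises to a double bond. C5-C8 drops to a single bond and C3-C1 drops to a single bond. Writing out the result gives `c1cc([C:3](=[CH2:7])[CH2:1][CH2:5][CH:8]=[CH2:2])ccn1`, and with the labels stripped it is `C=CCCC(=C)c1ccncc1`, the same string as the reactant. So the rearrangement is degenerate: only the labels tell the two sides apart.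

Geometries: the saddle point and the minima on both sides were optimised at B3LYP-D3(BJ)/def2-SVP in the gas phase; every other level is a single point on those structures.

Questions to keep in mind for later. How high is the barrier at the geometry's own level? What does each of the other levels give for it? What is the reaction energy of a step whose two sides are the same molecule? By how much does each level shift the barrier?

Convention for these notes: unless something else is named, an energy here is an electronic energy at B3LYP-D3(BJ)/def2-SVP in the gas phase, and a barrier is counted from the reactant at its lowest located minimum.

Barriers, all four side by side: on the geometries optimised at B3LYP-D3(BJ)/def2-SVP, the saddle point's and those of the minima on both sides, the barrier in electronic energy above the reactant at its lowest located minimum in the gas phase comes to 29.2 kcal/mol at B3LYP-D3(BJ)/def2-SVP, 29.8 kcal/mol at B3LYP/6-31G(d), 35.7 kcal/mol at ωB97M-V/def2-TZVP and 33.9 kcal/mol at ωB97X-D/6-311+G(d,p).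

Reaction energies next, same order of levels. The geometry's own level yields a reaction energy in electronic energy between the separate, relaxed molecules of the two sides at B3LYP-D3(BJ)/def2-SVP in the gas phase that comes to 0.0 kcal/mol. The next level returns a reaction energy in electronic energy between the separate, relaxed molecules of the two sides at B3LYP/6-31G(d)//B3LYP-D3(BJ)/def2-SVP in the gas phase that comes to 0.0 kcal/mol. Then comes a reaction energy in electronic energy between the separate, relaxed molecules of the two sides at ωB97M-V/def2-TZVP//B3LYP-D3(BJ)/def2-SVP in the gas phase that comes to -0.1 kcal/mol. To close the set there is a reaction energy in electronic energy between the separate, relaxed molecules of the two sides at ωB97X-D/6-311+G(d,p)//B3LYP-D3(BJ)/def2-SVP in the gas phase that comes to 0.0 kcal/mol.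

Now the shifts against the geometry's own level, again in that order. Set against B3LYP-D3(BJ)/def2-SVP, B3LYP/6-31G(d)//B3LYP-D3(BJ)/def2-SVP moves the barrier, counted from the reactant at its lowest located minimum, by 0.6 kcal/mol, which counts as about the same, both in electronic energy in the gas phase. Set against B3LYP-D3(BJ)/def2-SVP, ωB97M-V/def2-TZVP//B3LYP-D3(BJ)/def2-SVP raises the barrier, counted from the reactant at its lowest located minimum, by 6.6 kcal/mol, both in electronic energy in the gas phase. Set against B3LYP-D3(BJ)/def2-SVP, ωB97X-D/6-311+G(d,p)//B3LYP-D3(BJ)/def2-SVP raises the barrier, counted from the reactant at its lowest located minimum, by 4.7 kcal/mol, both in electronic energy in the gas phase.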